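The forecaster reasoned from `CC[N:7](CCCNc1nc2c(s1)cc(N)cc2)CC.[CH3:2][Br:4]>>C(C)[N+:7](CC)(CCCNc1sc2cc(N)ccc2n1)[CH3:2].[Br-:4]` that two neutral molecules would have to separate charge. As drawn, the step is a substitution of halide by a tertiary amine.

On the left N7 is a neutral tertiary nitrogen bearing two ethyl groups and a propyl chain, and C2 is the methyl carbon of the bromomethane. On the right N7 carries a formal positive charge and a fourth carbon, C2, and Br4 stands alone as bromide. Two bonds change: N7-C2 forms and C2-Br4 breaks.

How high should the barrier be? The forecaster judged bromide a good leaving group. It thought the methyl carbon an easy target and N7 fairly basic. It expected the large substrate to help absorb the growing positive charge. The forecaster thought the chain's amine hydrogen might bend toward the departing bromide and expected only a small benefit from that contact. The forecaster argued that the separating charge should make the step demanding all the same. It reasoned that bringing two molecules together should add a further cost in free energy, mostly from lost translational and rotational entropy. It expected the freezing of the flexible chain to add slightly to that cost.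

What should the transition state look like? The forecaster pictured a late one. It reasoned that C2-Br4 would need to stretch well past its normal length for enough charge to shift. It expected N7-C2 to be fairly advanced at that point.

What does the calculation say of the barrier? Behind both geometries and energies stands OrbMol v2, which is a neural network potential. Throughout, gas-phase free energy (low modes treated after Grimme, 298 K, 1 atm) is meant, counted from the separated molecules, save where noted. The step has a 36.0 kcal/mol barrier. The blind forecast of 29.0 kcal/mol for the barrier turned out 7.0 kcal/mol too low. One starting conformer stands behind the barrier.

How far have the two bonds changed at the saddle point? Bond orders (Wiberg) and charges were computed with GFN2-xTB. The computed structure carries a bond order of 0.37 for N7-C2 in the transition state and a bond order of 0.56 for C2-Br4. The same structure has N7-C2-Br4 at 179° in the transition structure.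

And the new bond? The optimised transition state has N7-C2 measuring 1.97 Å in the transition structure, and the product has N7-C2 measuring 1.50 Å at the product end of the path. The blind guess of 2.07 Å for N7-C2 at the saddle proved 0.10 Å too long.

And the bond to bromine? The reactant has C2-Br4 at 1.94 Å at the path's start, and the transition state has C2-Br4 measuring 2.46 Å at the saddle. The guess of 2.48 Å for C2-Br4 ended up 0.02 Å too long. The potential was trained to match ωB97M-V in def2-TZVPD.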